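What do the drawn structures show? The reactant `N[C:2](=O)[CH:7]1[CH2:6][CH2:9]1` is a three-membered carbon ring made of C7, C6 and C9. C7 carries the carboxamide group through its carbonyl carbon C2, which also holds the oxygen and the amino nitrogen. C6 and C9 are the two methylene members of the ring. The product `N[C:2](=O)[CH2:9][CH:7]=[CH2:6]` is an open chain.

Which bonds have to change? C2-C9 forms. C2-C7 breaks, and C6-C9 breaks, so the ring is opened. C7-C6 rises to a double bond. The four reacting atoms C2, C7, C6 and C9 make up a ring of four at the saddle point, and the amide carbon is bonded to a different ring carbon in the product than in the reactant.

What would one expect from the structures alone? The forecaster reasoned that a thermal shift of the acyl group in a single step has no good orbital arrangement. It reasoned that two carbon-carbon bonds are given up for one sigma and one pi bond, so the cost should be like that of opening a plain cyclopropane with something added for the migration. The forecaster thought that opening of the ring bond C6-C9 should drive the step, since the allyl-like radical over the three ring carbons would be what allows the migration at all. C6-C9 was therefore expected to be the more advanced and the more stretched of the two breaking bonds, while C2-C7 should keep the amide carbon partly tied to C7.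

The saddle point and the energies at B97-D3/def2-mSVP are those of the data set of Grambow, Pattanaik and Green: electronic energies in the gas phase, each side as the set optimised it. The set checked that the motion of the imaginary mode fits the bonds that change and reports no path followed down from the saddle point. Bond orders (Wiberg, IAO basis) and IAO charges are ours, at B3LYP-D3(BJ)/def2-SVP on the set's geometries, as is any energy named at that level.

How long are the three bonds at the saddle point? The geometry shows 1.64 Å for C2-C9 and 2.09 Å for C2-C7 and 1.59 Å for C6-C9 at the transition state. For reference, the ring has a C6-C9 distance of 1.50 Å in the reactant, and the amide carbon sits at a C2-C7 distance of 1.50 Å.

On the bond to the amide carbon: the blind forecast of 2.10 Å for C2-C7 at the transition state is 0.01 Å longer than the calculated value and counts as a hit. On the ring bond: the forecast of 2.30 Å for C6-C9 is 0.71 Å longer than the calculated value.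

How far has each bond come? In bond order, C2-C7 stands at 71% of its change in bond order, and C6-C9 stands at 18% of its change in bond order. For the new bond, C2-C9 stands at 83% of its change in bond order. On the two breaking bonds: the blind forecast that C6-C9 would be further along than C2-C7 at the transition state does not hold: C2-C7 is further along than C6-C9 at the transition state.

Where does the saddle point stand between the two sides? On average, the three forming and breaking bonds have made 57% of their change in bond order on average at the transition state, and the saddle point is central.

How high is the climb? The calculation gives a barrier of 84.4 kcal/mol above the reactant. On this height: the blind forecast of 58.0 kcal/mol for the barrier lies 26.4 kcal/mol under the calculated value.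

How do the two sides compare? The calculation gives a reaction energy that comes to -1.0 kcal/mol. For the way back it gives an 85.4 kcal/mol reverse barrier above the product.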